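A hydroxyl group and a methyl group sit on the same carbon of the reactant `C[C@@H](C#N)[C@H:5]([OH:9])[CH3:8]`: C5 bears the oxygen O9 with its hydrogen H9, the methyl carbon C8 and one hydrogen of its own. The fourth bond of C5 runs to a neighbouring carbon that carries a methyl group, a cyano group and one hydrogen. The reactant is thus a secondary alcohol with the cyano group one carbon away from the carbon that bears the hydroxyl group, and both of these adjacent carbons are stereocentres as drawn. The whole step, with its reacting atoms labelled, is `C[C@@H](C#N)[C@H:5]([OH:9])[CH3:8]>>[CH4:8].C[C@@H](C#N)[CH:5]=[O:9]`. Its class: steps of two public data sets, computed anew, in which bonds between the same elements form, break and change their order in the same pattern. One molecule enters the step and two leave it. Four atoms take part in the change: C5, O9, H9 and C8. Two bonds break and one forms. The O9-H9 bond breaks, and the C8-C5 bond breaks. H9 is taken up by C8, where the C8-H9 bond forms. The C5-O9 bond rises to a double bond. The methyl group of C5 leaves as methane, `[CH4:8]`, with H9 among its hydrogens. The other product is the aldehyde `C[C@@H](C#N)[CH:5]=[O:9]`, in which C5 bears a doubly bonded oxygen and has lost its stereocentre. The neighbouring carbon keeps its methyl group, its cyano group, its hydrogen and its configuration as drawn. At the saddle point the reacting atoms C5, O9, H9 and C8 form a ring of four atoms. Gas phase, electronic energies, barriers from the minimum at the reactant end of the path; the geometries come from B3LYP-D3(BJ)/def2-SVP. The barrier of this step: 88.8 kcal/mol at M06-2X/def2-TZVP; 88.5 kcal/mol at ωB97M-V/def2-TZVP; the move, -0.3 kcal/mol. That move has a median of -0.3 kcal/mol in its class (194 steps computed alike) and runs from -1.2 kcal/mol to 0.0 kcal/mol in eight of ten: this step lies inside that span. The class's median move, -0.3 kcal/mol, is small: what counts on a next step of this class computed alike is the allowance: the barrier at M06-2X/def2-TZVP with the median added came within 0.9 kcal/mol of the barrier at ωB97M-V/def2-TZVP in eight of ten or more of these steps. On this step itself 88.8 kcal/mol with the median added gives 88.5 kcal/mol, 0.0 kcal/mol from the 88.5 kcal/mol at ωB97M-V/def2-TZVP: within that allowance; taken as it is, the barrier at M06-2X/def2-TZVP misses that at ωB97M-V/def2-TZVP by 0.3 kcal/mol; this step is one of the 194 steps counted.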